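The groups around the reacting atoms can be read straight from the drawing: `CC[C@@]1(C=O)C[C@@H:3]2[C:4](=O)[O:7][C@H:1]1[CH:8]=[CH:5]2>>O=[C:4]=[O:7].CC[C@@]1(C=O)C[CH:3]=[CH:5][CH:8]=[CH:1]1`. As drawn, from left to right, this step is a retro-Diels-Alder loss of carbon dioxide from the bicyclic adduct of a 2-pyrone and an alkene. C1 is a bridgehead carbon with one hydrogen; it holds the lactone oxygen O7, the alkene carbon C8 and a quaternary carbon that bears an ethyl group and a formyl group. C3, the other bridgehead, also has one hydrogen; it holds the lactone carbonyl carbon C4, the alkene carbon C5 and a methylene group, which leads to that same quaternary carbon. Three two-atom bridges join the bridgeheads: the lactone, the alkene, and the methylene with the quaternary carbon. Two bonds break, C3-C4 and C1-O7, and the lactone bridge leaves as carbon dioxide, in which O7-C4 rises to a double bond. The other product is a cyclohexadiene, a six-membered carbon ring. In it, C3-C5 and C8-C1 each rise to a double bond, C5-C8 drops to a single bond, and C1 and C3 are now alkene carbons, each bearing one hydrogen. Counted from the reactant at its lowest located minimum: electronic energies, gas phase, geometries from B3LYP-D3(BJ)/def2-SVP throughout. This step's barrier reads 31.9 kcal/mol at B3LYP-D3(BJ)/def2-SVP and 38.9 kcal/mol at ωB97M-V/def2-TZVP, a move by +7.0 kcal/mol. Over 244 steps of the class, computed alike, that change has a median of +6.9 kcal/mol; its middle eight tenths run from +6.3 kcal/mol to +7.3 kcal/mol: this step lies inside that span. The barrier at B3LYP-D3(BJ)/def2-SVP with the class's median added came within 0.6 kcal/mol of the barrier at ωB97M-V/def2-TZVP in eight of ten or more of these steps: allow for as much on a next step of the class. With nothing added this step's barriers at B3LYP-D3(BJ)/def2-SVP and at ωB97M-V/def2-TZVP lie 7.0 kcal/mol apart; the sum with the median, 38.8 kcal/mol, is 0.1 kcal/mol off, within the allowance. This step is not among the 244 steps counted.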